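Both paths start from a four-membered ring ketone with two chlorines on it, drawn as `O=C1C=C(Cl)[C@H]1Cl` for the one path and `O=C1C=C(Cl)[C@@H]1Cl` for the other. The two drawings differ only in the handedness mark at the saturated ring carbon, and they are mirror images. The hand drawn is arbitrary, as either enantiomer can take either path. With the atoms numbered, the Z-alkene path is written `O=[C:3]1[CH:8]=[C:7](Cl)[C@H:9]1Cl>>O=[C:3]=[CH:8]/[C:7](Cl)=[CH:9]/Cl` and the E-alkene path `O=[C:3]1[CH:8]=[C:7](Cl)[C@@H:9]1Cl>>O=[C:3]=[CH:8]/[C:7](Cl)=[CH:9]\Cl`.

Walk round the ring. C3 is the carbonyl carbon. C8 carries a hydrogen and is joined to C3 and C7. C7 carries one chlorine and is double-bonded to C8. C9 carries a hydrogen and the other chlorine, and it closes the ring back to C3.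

Both paths make the same changes to the bonds. C3-C9 breaks, and the ring is open. C3-C8 rises to a double bond, which gives the ketene end of the chain. C7-C9 rises to a double bond as well, and C8-C7 drops to a single bond. No atom gains a new partner, and the carbon-oxygen double bond and both carbon-chlorine bonds stay in place.

The paths part only at the new alkene, and they go by its name. The product `O=[C:3]=[CH:8]/[C:7](Cl)=[CH:9]/Cl` is the Z-alkene, with the two chlorines on one side of C7-C9. The product `O=C=C/C(Cl)=C\Cl` is the E-alkene, with the chlorines on opposite sides.

With the bonds alike, the open questions are about energy and charge. How do ring and open chain compare on each path? How high is each barrier? Where does each transition state lie between ring and chain, and how is charge placed on the two carbons of the breaking bond?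

Some ground rules come before any number: unless something else is named, an energy here is an electronic energy at ωB97M-V/def2-TZVP on geometries from B3LYP-D3(BJ)/def2-SVP in the gas phase, and a barrier is counted from the reactant at its lowest located minimum. Start with ring against open chain, where the reaction energy in electronic energy between the separate, relaxed molecules of the two sides at ωB97M-V/def2-TZVP//B3LYP-D3(BJ)/def2-SVP in the gas phase on the E-alkene path, -2.7 kcal/mol, is lower than that on the Z-alkene path, -1.1 kcal/mol.

Now for the climb, counted from the reactant on both paths. Going from the Z-alkene path to the E-alkene path raises the barrier in electronic energy above the reactant at its lowest located minimum at ωB97M-V/def2-TZVP//B3LYP-D3(BJ)/def2-SVP in the gas phase by 8.0 kcal/mol, from 24.5 kcal/mol to 32.5 kcal/mol. Setting the two paths side by side, the Z-alkene path is favoured over the E-alkene path, of the paths computed.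

How do the two transition states differ? Take their place between ring and chain. The Z-alkene transition state is central, and the E-alkene transition state is late.

Charges come next. Here the bond orders are of Wiberg's kind, in the IAO basis and the charges are IAO charges, at B3LYP-D3(BJ)/def2-SVP. Take the carbonyl carbon: the charge on C3 at the Z-alkene transition state, 0.40 e, is more negative than that at the E-alkene transition state, 0.43 e. At the other end of the breaking bond, the charge on C9 at the Z-alkene transition state, -0.25 e, and that at the E-alkene transition state, -0.26 e, are about the same.

The method that produced the geometries gives its own pair of barriers: the barrier in electronic energy above the reactant at its lowest located minimum at B3LYP-D3(BJ)/def2-SVP in the gas phase on the Z-alkene path, 20.9 kcal/mol, is lower than that on the E-alkene path, 29.1 kcal/mol.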